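The reactant is `C[C:9](=[CH2:1])[O:3][CH2:6]/[CH:7]=[CH:4]/C1OCCO1`. C9 carries a methyl group, stands in a double bond to the methylene end C1 and has the ether oxygen O3 as its third neighbour. From O3 a methylene carbon, C6, leads to C7, and C7 stands in a trans double bond to C4. C4 bears one hydrogen and the acetal carbon of a five-membered dioxolane ring. The dioxolane ring and the methyl group are the only groups other than hydrogen on the chain of six atoms from C1 to C4. The two ends that must meet thus differ: C1 is a bare methylene end, and C4 bears the acetal.

What must change to join these ends? C1-C4 forms and O3-C6 breaks, in the same step. Around them, C9-O3 rises to a double bond, C6-C7 rises to a double bond, C1-C9 drops to a single bond and C7-C4 drops to a single bond. The whole change is `C[C:9](=[CH2:1])[O:3][CH2:6]/[CH:7]=[CH:4]/C1OCCO1>>C[C:9]([CH2:1][C@@H:4](C1OCCO1)[CH:7]=[CH2:6])=[O:3]`, and the product, `[CH2:6]=[CH:7][C@@H:4]([CH2:1][C:9](C)=[O:3])C1OCCO1`, is a ketone with a vinyl group and a new stereocentre at C4.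

Where, then, do the rival paths part? Both start from this reactant, both end at this product, and both make and break the same bonds. They go by the shape of the transition state: the reacting atoms C1, C9, O3, C6, C7 and C4 form a ring of six atoms, a chair on one path and a boat on the other.

What should the shape do to the barrier? The forecaster reasoned that the chair would keep the two allylic fragments staggered. It expected the boat to eclipse the ends at C1 and C4. The boat would also push the acetal ring and the methyl group toward the flagpole region. The forecaster expected that the chair path would have the lower barrier. The forecaster judged that the acetal ring would enlarge the gap between the two paths.

Unless something else is named, an energy here is an electronic energy at ωB97M-V/def2-TZVP on geometries from B3LYP-D3(BJ)/def2-SVP in the gas phase, and a barrier is counted from the reactant at its lowest located minimum. On the order of the two paths, the blind forecast that the chair path would have the lower barrier holds: the barrier in electronic energy above the reactant at its lowest located minimum at ωB97M-V/def2-TZVP//B3LYP-D3(BJ)/def2-SVP in the gas phase on the boat path, 35.3 kcal/mol, is higher than that on the chair path, 32.4 kcal/mol. The blind forecast of 5.0 kcal/mol for the gap by which the chair path would lie below the other, both barriers taken in electronic energy above the reactant at its lowest located minimum at ωB97M-V/def2-TZVP//B3LYP-D3(BJ)/def2-SVP in the gas phase, came out 2.1 kcal/mol too large.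

How do the two paths stand in the end? As for the fork itself, the chair path is favoured over the boat path, of the paths computed. Set side by side, the barrier in electronic energy above the reactant at its lowest located minimum at ωB97M-V/def2-TZVP//B3LYP-D3(BJ)/def2-SVP in the gas phase of the boat path lies 2.9 kcal/mol above that of the chair path.

How far have the bonds moved at the two saddle points? The bond orders are of Wiberg's kind, in the IAO basis, at B3LYP-D3(BJ)/def2-SVP. Along the reaction coordinate, the transition state is central in both paths. Two bonds carry the reaction, C1-C4 and O3-C6, and each ring gets its own reading. O3-C6 is further along than C1-C4 at the chair transition state. Turning to the boat, at the boat transition state, C1-C4 is less advanced than O3-C6. Over both rings, the two paths are about the same in the mean share of their change in bond order that the two forming and breaking bonds have made, the share of its change in bond order that C1-C4 has made and the share of its change in bond order that O3-C6 has made, all at the transition state.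

What differs between the two rings, then? The answer lies in how evenly the bond changes run at each saddle point: the synchronicity at the chair transition state, 0.76, is larger than that at the boat transition state, 0.70.

What of the reaction as a whole? Both paths arrive at one product, and the calculation sets it against the reactant on each path. The reaction energy in electronic energy between the separate, relaxed molecules of the two sides at ωB97M-V/def2-TZVP//B3LYP-D3(BJ)/def2-SVP in the gas phase on the chair path, -21.6 kcal/mol, and that on the boat path, -21.6 kcal/mol, are about the same.

One question remains: what do the two barriers look like with the method that supplied the geometries? The barrier in electronic energy above the reactant at its lowest located minimum at B3LYP-D3(BJ)/def2-SVP in the gas phase on the chair path, 27.3 kcal/mol, is lower than that on the boat path, 29.0 kcal/mol.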